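What did our forecaster think on seeing these structures, with no computer at hand? Here they are, so look with the same eyes: `C/[N:6]=[N+:1](\C)[N-:4]C.c1cc([C:5]#[CH:2])co1>>C[N:6]1[N:1](C)[N:4](C)[C:5](c2ccoc2)=[CH:2]1`. The step drawn here, read from left to right, is a 1,3-dipolar cycloaddition of an azimine to an alkyne. Partner A is `C/[N:6]=[N+:1](\C)[N-:4]C`, which bears N1, N4 and N6, and partner B is `[CH:2]#[C:5]c1ccoc1`, which bears C2 and C5.

Read the labels before anything else. In partner A, N1 stands in the middle of a chain of three nitrogens, with N4 and N6 at its two ends. Each of the three nitrogens carries a methyl group. N1 bears the formal plus charge and N4 the formal minus charge. In partner B, C5 carries the furan ring and C2 carries a hydrogen. Two bonds must form, N6-C2 and N4-C5, and N6-N1 drops to a single bond while C2-C5 drops from a triple to a double bond. The product ring has five atoms: N6, N1, N4, C5 and C2.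

Now you can follow the reasoning. The forecaster thought of partner A as a high-energy, reactive dipole. It reasoned that the three methyl groups should make that dipole electron-rich. Its filled frontier orbital should then interact strongly with the vacant pi orbital of the alkyne. The furan ring should polarize the triple bond and extend the conjugation, and that should help the same interaction. What should all of this do to the barrier? The forecaster concluded that the barrier should stay lower than for a simple unactivated dipole.

And the two new bonds, would they grow evenly? The forecaster argued that they should differ. C2 should be the open end of the alkyne, and it should also be the more electrophilic end once the ring polarizes the triple bond. The forecaster expected N6-C2 to be the shorter, more developed bond. It expected N4-C5 to stay the longer bond, since C5 should be the more hindered carbon.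

What about the position of the saddle point along the path? The forecaster reasoned that turning a charge-separated dipole and a triple bond into a neutral ring should release a great deal of energy. It concluded that such a step should reach its transition state early.

So much for the drawing; let us open the calculation. Barriers are counted from the separated molecules; unless something else is named they are given in electronic energy, in the gas phase, at ωB97M-V/def2-TZVP//B3LYP-D3(BJ)/def2-SVP.

What does it cost to bring the two molecules into the shapes they have at the saddle point, and what do they get back from each other? The 17.7 kcal/mol of electronic energy to distort partner A, the 12.0 kcal/mol of electronic energy to distort partner B and the electronic interaction energy of -16.7 kcal/mol between them add up to the barrier of 13.0 kcal/mol in electronic energy above the separated molecules at B3LYP-D3(BJ)/def2-SVP in the gas phase. Compare the two partners on that cost. The electronic distortion energy of partner B at B3LYP-D3(BJ)/def2-SVP in the gas phase, 12.0 kcal/mol, is smaller than that of partner A, 17.7 kcal/mol.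

How high is the saddle point, then, across the functionals? With the saddle point and the minima on both sides kept as optimised at B3LYP-D3(BJ)/def2-SVP, the barrier in electronic energy above the separated molecules in the gas phase comes to 13.0 kcal/mol at B3LYP-D3(BJ)/def2-SVP, 12.1 kcal/mol at B3LYP-D3(BJ)/6-31G(d), 18.3 kcal/mol at M06-2X/def2-TZVP, 20.3 kcal/mol at ωB97X-D/def2-TZVP and 17.7 kcal/mol at ωB97M-V/def2-TZVP. The blind forecast of 13.0 kcal/mol for the barrier in electronic energy above the separated molecules at ωB97M-V/def2-TZVP//B3LYP-D3(BJ)/def2-SVP in the gas phase came out 4.7 kcal/mol too low.

Turn now to the geometry, and ask how long N6-C2 is at the saddle point. The optimised structure has an N6-C2 distance of 2.05 Å at the transition state. The forecast of 2.15 Å for N6-C2 came out 0.10 Å too long, which counts as a hit.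

And what of N4-C5? In the same structure you find an N4-C5 distance of 2.26 Å. The forecast of 2.35 Å for N4-C5 came out 0.09 Å too long, which counts as a hit.

You need a yardstick for those distances, and the finished ring supplies one. The optimised product has an N6-C2 distance of 1.39 Å at the product end of the path and an N4-C5 distance of 1.46 Å.

Lengths are one measure, and the electrons give another. Bond orders are Wiberg bond orders in the IAO basis and charges are IAO charges, at B3LYP-D3(BJ)/def2-SVP. For the two new bonds, the saddle point carries an N6-C2 bond order of 0.39 at the transition state and an N4-C5 bond order of 0.30. The bonds already present in the partners have their own values there: an N6-N1 bond order of 1.27, an N1-N4 bond order of 1.33 and a C2-C5 bond order of 2.39.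

How far along is each new bond, then? N6-C2 has made 35% of its change in bond order, and N4-C5 has made 30% of its change in bond order. On average the two forming bonds stand at 32% of their change in bond order. N6-C2 and N4-C5 are about equally far along at the transition state. One number puts the two side by side: the saddle point has a synchronicity of 0.93 at the transition state. And what does the whole path look like? Along the path the bonds change in one stage. The blind forecast that the transition state would be early holds: the saddle point is early.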